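Look at this step: `CO[C@@H:3]1[CH:5]=[N:7][CH2:6]1>>CO/[CH:3]=[CH:5]/[N:7]=[CH2:6]`. Which bonds have to be made and which broken? C3-C6 breaks. No new bond forms between atoms that stand apart on the left-hand side. What becomes of the others? C3-C5 rises to a double bond. N7-C6 rises to a double bond as well. C5-N7 drops to a single bond. All of that belongs to the same step.

Now read the left side slowly. You have a four-membered ring of C3, C5, N7 and C6, and the one double bond in it joins C5 to N7. C3 carries the methoxy group and one hydrogen, and it is a stereocentre. C6 is a methylene carbon bonded to C3 and N7. What do you have on the right? An open chain with the same atoms in the sequence C3, C5, N7, C6. It has two double bonds, C3-C5 and N7-C6, linked through the single bond C5-N7, and C6 is now a terminal methylene. The chain is drawn with the methoxy group and N7 trans across C3-C5, and C3 is a stereocentre no longer.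

Do any hydrogens shift? None do: C3 and C5 hold one each on both sides, and C6 holds two. Does the methoxy group take part? Its oxygen stays on C3, and none of its bonds stands among those that change. Now count the bonds among C3, C5, N7 and C6, a double bond as two: five on the left, five on the right. So a ring opens, a chain results, and the bond count among those four atoms stays put. What remains to ask? How high is the saddle point between ring and chain?

Each number in a solvent rests on single points at the gas-phase geometries, in electronic energy at B3LYP-D3(BJ)/def2-SVP, and is set against the gas phase; the barrier is counted from the minimum at the reactant end of the path; up to 0.5 kcal/mol counts as about the same. The calculation finds for this ring opening a barrier of 24.4 kcal/mol in the gas phase. The conductor-like model lowers the barrier by 0.1 kcal/mol in acetonitrile and leaves it unchanged to the tenth of a kcal/mol in toluene: both count as about the same as in the gas phase. SMD raises the barrier by 0.7 kcal/mol in acetonitrile and raises it by 0.7 kcal/mol in toluene. For acetonitrile SMD leaves the barrier 0.8 kcal/mol above the conductor-like model's, the larger of the two gaps between the models. Charges are IAO charges. The labelled atoms are the carbons C3, C5 and C6 and the nitrogen N7 of the ring as drawn, and the bonds that change at them are C3-C6, which breaks, C3-C5 and N7-C6, which rise to double bonds, and C5-N7, which drops to a single bond. Signs aside, the labelled atoms bear about as much charge at the transition state as at the reactant end of the path. In every 100 steps computed alike whose labelled atoms bear about as much charge, signs aside, at the transition state, acetonitrile in the conductor-like model lowers the barrier in 48, raises it in 17 and leaves it about the same in 35: this step belongs to the 35 with about the same barrier; in SMD acetonitrile raises this step's barrier.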